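`C[B:6](C)[CH2:1]/[CH:4]=[CH:3]\c1ccccc1F`

A: Two methyl groups sit on boron B6, and B6 sits on C1, a methylene; next to C1 stands C4, double-bonded to C3, which carries a phenyl ring with an ortho fluorine, cis to C1 across that double bond: `C[B:6](C)[CH2:1]/[CH:4]=[CH:3]\c1ccccc1F>>C[B:6](C)[C@@H:3](c1ccccc1F)[CH:4]=[CH2:1]`.

B: And on the right?

A: B6 sits on C3, beside the ring, and C1 is a terminal methylene. B6-C3 forms and B6-C1 breaks, while C1-C4 rises to a double bond and C4-C3 drops to a single bond. The step drawn here, read from left to right, is a 1,3-borotropic shift of an allylboron compound.

B: What would one expect from the structures alone?

A: The forecaster pictured a compact cyclic transition state with B6 partly bonded to both C1 and C3. It reasoned that the empty orbital on boron would overlap with the alkene as boron slides across. The cis arrangement should twist the ring partly out of plane and leave its conjugation with the alkene only partly realised. The forecaster argued that this conjugation should be largely sacrificed on the way over, which should push the barrier above that of a bare allyl system.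

B: And the end of the step?

A: The product should pay for trading a disubstituted alkene for a terminal vinyl group. The forecaster expected some return from boron on the carbon bearing the ring and from release of the cis arrangement. The losses should outweigh the gains, so the step should end above its start.

B: How high is the climb, then?

A: Unless something else is named, an energy here is an electronic energy at ωB97M-V/def2-TZVP on geometries from B3LYP-D3(BJ)/def2-SVP in the gas phase, and a barrier is counted from the reactant at its lowest located minimum. The calculation finds a barrier in electronic energy above the reactant at its lowest located minimum at ωB97M-V/def2-TZVP//B3LYP-D3(BJ)/def2-SVP in the gas phase that comes to 13.5 kcal/mol. As for the height of the climb, the blind forecast of 14.0 kcal/mol for the barrier in electronic energy above the reactant at its lowest located minimum at ωB97M-V/def2-TZVP//B3LYP-D3(BJ)/def2-SVP in the gas phase lies 0.5 kcal/mol over the calculated value and counts as a hit.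

B: And from the minimum at the reactant end of the path?

A: From there the climb is a barrier in electronic energy above the minimum at the reactant end of the path at ωB97M-V/def2-TZVP//B3LYP-D3(BJ)/def2-SVP in the gas phase that comes to 13.1 kcal/mol.

B: What do other levels give on the same geometries?

A: On the geometries optimised at B3LYP-D3(BJ)/def2-SVP, the saddle point's and those of the minima on both sides, the barrier in electronic energy above the reactant at its lowest located minimum in the gas phase comes to 16.0 kcal/mol at B3LYP-D3(BJ)/def2-SVP, 18.2 kcal/mol at B3LYP/6-31G(d), 12.0 kcal/mol at M06-2X/def2-TZVP and 13.5 kcal/mol at ωB97M-V/def2-TZVP.

B: Set against the geometry's own level?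

A: In electronic energy in the gas phase, the change from B3LYP-D3(BJ)/def2-SVP to B3LYP/6-31G(d)//B3LYP-D3(BJ)/def2-SVP raises the barrier, counted from the reactant at its lowest located minimum, by 2.2 kcal/mol. Beside it, in electronic energy in the gas phase, the change from B3LYP-D3(BJ)/def2-SVP to M06-2X/def2-TZVP//B3LYP-D3(BJ)/def2-SVP lowers the barrier, counted from the reactant at its lowest located minimum, by 4.0 kcal/mol.

B: And with a continuum around the molecule?

A: Going from the gas phase to a conductor-like polarizable continuum model of acetonitrile at B3LYP-D3(BJ)/def2-SVP, in electronic energy, moves the barrier, counted from the reactant at its lowest located minimum, by 0.3 kcal/mol, which counts as about the same, and going from the gas phase to the SMD (solvation model based on density) continuum model of acetonitrile at B3LYP-D3(BJ)/def2-SVP, in electronic energy, moves the barrier, counted from the reactant at its lowest located minimum, by 0.1 kcal/mol, which counts as about the same. Next, going from the gas phase to a conductor-like polarizable continuum model of toluene at B3LYP-D3(BJ)/def2-SVP, in electronic energy, moves the barrier, counted from the reactant at its lowest located minimum, by 0.2 kcal/mol, which counts as about the same, and going from the gas phase to the SMD (solvation model based on density) continuum model of toluene at B3LYP-D3(BJ)/def2-SVP, in electronic energy, moves the barrier, counted from the reactant at its lowest located minimum, by 0.3 kcal/mol, which counts as about the same.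

B: Where does the step lead?

A: The path ends with a reaction energy of 1.9 kcal/mol in electronic energy between the minima at the two ends of the path at ωB97M-V/def2-TZVP//B3LYP-D3(BJ)/def2-SVP in the gas phase. The geometry's own level gives a reaction energy of 2.5 kcal/mol in electronic energy between the minima at the two ends of the path at B3LYP-D3(BJ)/def2-SVP in the gas phase. The separate molecules show a reaction energy of 1.3 kcal/mol in electronic energy between the separate, relaxed molecules of the two sides at ωB97M-V/def2-TZVP//B3LYP-D3(BJ)/def2-SVP in the gas phase. The blind forecast of 3.0 kcal/mol for the reaction energy in electronic energy between the separate, relaxed molecules of the two sides at ωB97M-V/def2-TZVP//B3LYP-D3(BJ)/def2-SVP in the gas phase lies 1.7 kcal/mol over the calculated value and counts as a hit.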